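Student: How does this open chain close to a four-membered ring, and where along the way does it reach its top?

Let us begin with what the drawing shows. The reactant is `C[C:8](=[CH:7]\O)/[C:5](C)=[CH:1]/N`, a chain of four carbon atoms in the sequence C1, C5, C8, C7. C1 is an end carbon and bears the amino group. C7 is the other end carbon and bears the hydroxy group. Each of the two inner carbons, C5 and C8, carries a methyl group. In the product `C[C:8]1=[C:5](C)[CH:1](N)[CH:7]1O` the two ends are joined, so a ring of four atoms closes. C7-C1 forms as the only new bond. C8-C7 drops to a single bond, and C5-C1 drops to a single bond as well. C8-C5 rises to a double bond, with both methyl groups still attached to it.

What would one expect from these structures alone? The forecaster reasoned that closing a small ring costs the open chain its extended conjugation. It reasoned that the amino and hydroxy groups take part in that conjugation and would leave it once C1 and C7 become saturated. The forecaster concluded that the closure should be energetically unfavourable and that the barrier should be high. The forecaster argued that the ends have a long distance to cover while they rotate, so the transition state should resemble the ring and lie late. It pictured rotation of the ends and bond formation as a single event, so the path should run in one stage through one saddle.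

Now we walk along the path. Two conventions come in at this point: energies are given in electronic energy at B3LYP-D3(BJ)/def2-SVP in the gas phase, unless something else is named, and a barrier is counted from the minimum at the reactant end of the path, and the bond orders are of Wiberg's kind, in the IAO basis.

The thing to watch in the molecule is the distance between the two end carbons. 25% into the stretch of the path in which the bonds change, the electronic energy at B3LYP-D3(BJ)/def2-SVP in the gas phase stands at 17.3 kcal/mol above the minimum at the reactant end of the path; C7-C1 is 2.50 Å long (bond order 0.15).

Next, look at the same pair of atoms at the top of the path. 61% into that stretch the energy stands at 31.3 kcal/mol; C7-C1 is 2.09 Å long (bond order 0.51).

That top is where the saddle point stands: the transition state lies at 61% of the stretch of the path in which the bonds change. For the climb as a whole the calculation gives a 31.3 kcal/mol barrier in electronic energy above the minimum at the reactant end of the path at B3LYP-D3(BJ)/def2-SVP in the gas phase. On the same geometries, the second method gives a 31.5 kcal/mol barrier in electronic energy above the minimum at the reactant end of the path at ωB97M-V/def2-TZVP//B3LYP-D3(BJ)/def2-SVP in the gas phase.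

Now we can set the forecast beside the calculation. On the height of the climb: the blind forecast of 40.0 kcal/mol for the barrier in electronic energy above the minimum at the reactant end of the path at B3LYP-D3(BJ)/def2-SVP in the gas phase came out 8.7 kcal/mol too high. On the place of the saddle point: the blind forecast that the transition state would be late does not hold: judged by how far the bond changes have come, the transition state is central. On the shape of the path: the forecast that the path would run in one stage holds: the path runs in one stage.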